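How high is the barrier for turning the diethylamino end of this carbamate? Here is the drawing: `[C:4](=[O:5])([N:8]([CH2:7][CH3:3])[CH2:1][CH3:2])[O:6][C@@H]1[C@H]2OC[C@H]([C@H]2OC1)OC(c1ccccc1O)=O`. Two fused five-membered rings, each holding one ring oxygen, carry a hydroxybenzoate ester on one side and, through O6, the carbonyl carbon C4 on the other. The moving part is C4-N8. The step is a rotation around the carbon-nitrogen bond of a carbamate. C4 also bears the carbonyl oxygen O5, and N8 bears two ethyl groups, C1 with C2 and C7 with C3. Both geometries and energies are those of OrbMol v2 (a neural network potential).

The forecast came first, made from the structures, the kind of step and a remark on the starting form, with no number in hand. The forecaster took C4-N8 as a bond with partial double-bond character, with the N8 lone pair feeding into the carbonyl and the nitrogen lying close to flat. It reasoned that turning the diethylamino group would pull that lone pair out of overlap, making most of the barrier lost resonance, though O6 also donates into C4 and competes with N8, which kept the cost smaller than in an amide. It thought the ethyl groups crowded the planar form a little against O5 and O6, and that twisting would give back some of this strain. At the transition state it pictured N8 pyramidalised, with the axis acting like a single bond and stretching while C4-O5 tightened. It judged that the two end states differed only in which ethyl group lay near O5, and that the bicyclic core, the ester and its hydroxyl group sat too far away to count.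

Counting starts at the first minimum, in gas-phase electronic energy. The calculation puts a 16.2 kcal/mol barrier on this turn. One initial conformer underlies the barrier. For the barrier the guess came to 14.8 kcal/mol, 1.4 kcal/mol too low. OrbMol v2 was built to copy ωB97M-V in def2-TZVPD. The end minus the start comes to 0.1 kcal/mol, and the two count as level.

Now the geometry, read across the three points. The side of O5 is held by C1 in the starting form and by C7 in the final form. In the starting form the dihedral angle O5-C4-N8-C1 is about 0°, at the top of the barrier 69°, in the final form about 175°, and in the starting form the torsion angle O5-C4-N8-C7 is about 175°, at the top of the barrier -61°, in the final form about 0°. C4-N8 reads 1.42 Å at the top of the barrier, against 1.35 Å in the starting form and 1.35 Å in the final form. For the axis at the saddle point the forecast came to 1.44 Å, 0.02 Å too long. In the starting form the total of the bond angles around N8 is 360°, at the top of the barrier about 340°, in the final form 360°. At the top of the barrier C1 and C7 straddle the carbonyl plane and lean toward O5. C4-O6 passes from 1.36 Å in the starting form to 1.34 Å at the top of the barrier and to 1.36 Å in the final form.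

The ethyl groups carry the rest of the story. The group joined through C1-N8 turns as well: the torsion angle C2-C1-N8-C7 runs from about -90° in the starting form to -170° at the top of the barrier and to about -90° in the final form. A turn about N8-C7 comes with the motion: the dihedral angle C1-N8-C7-C3 passes from about -95° in the starting form to -55° at the top of the barrier and to about -90° in the final form. Just one of the two ways over the top was computed.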